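`CO[c:9]1o[cH:2][cH:5][cH:8]1.Fc1cccc([CH:1]=[O:7])c1`

Notes to self on the five-member series, before I forget what I was looking at.

Start at C9 of `CO[c:9]1o[cH:2][cH:5][cH:8]1`. It carries the methoxy group, it is bonded to the ring oxygen on one side and to C8 on the other, and it is one of the two ring carbons that react. Across the ring oxygen sits C2, the other reacting ring carbon, and it carries a hydrogen. C5 and C8 complete the five-membered ring, each with a hydrogen of its own. The second molecule is the same in every member, `[O:7]=[CH:1]c1cccc(F)c1`. Its C1 is the aldehyde carbon, double-bonded to O7, with a hydrogen and a benzene ring attached, and the fluorine stands meta to that carbon on the benzene ring.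

Drawn whole, the methoxy member is `CO[c:9]1o[cH:2][cH:5][cH:8]1.Fc1cccc([CH:1]=[O:7])c1>>CO[C@@:9]12O[C@@H:2]([CH:5]=[CH:8]1)[O:7][C@@H:1]2c1cccc(F)c1`. Two bonds form, C9-C1 and C2-O7, and none breaks as drawn. Inside the old ring, C8-C5 rises to a double bond, while C9-C8 and C5-C2 each drop to a single bond. C1-O7 drops to a single bond too. The product, `CO[C@@:9]12[CH:8]=[CH:5][C@@H:2]([O:7][C@@H:1]1c1cccc(F)c1)O2`, is a bridged bicycle: C9 and C2 become the bridgeheads, the old ring oxygen stays between them, C8 and C5 form a second bridge, and C1 and O7 form the new third one. In all five members the reacting atoms form a ring of six atoms at the transition state.

What changes from member to member is the group on C9, nothing else. The methylthio member, `CS[c:9]1[cH:8][cH:5][cH:2]o1`, puts sulfur where the methoxy member has oxygen, and in both that atom carries a methyl. The chloro member, `Cl[c:9]1[cH:8][cH:5][cH:2]o1`, and the bromo member, `Br[c:9]1[cH:8][cH:5][cH:2]o1`, have a halogen attached straight to C9. The ethyl member, `CC[c:9]1[cH:8][cH:5][cH:2]o1`, has carbon there, a methylene carrying a methyl. That gives three groups by the atom on C9: oxygen or sulfur with a methyl, a halogen, and carbon. In every case the varied atom is bonded directly to a reacting atom, the very carbon that C1 attaches to. C2, across the ring oxygen, keeps the same hydrogen in all five when it bonds to O7.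

Open questions, then. How high is the barrier for each group? Which other quantity changes from member to member alongside it: the reaction energy, the distance at C9, the evenness of the two new bonds, or the charge on C9?

Note for later: unless something else is named, an energy here is an electronic energy at ωB97M-V/def2-TZVP on geometries from B3LYP-D3(BJ)/def2-SVP in the gas phase and a barrier is counted from the separated molecules. Each member's transition state is the exo one; the endo paths are not compared here.

The pair with a methyl on the attached atom comes first. The barrier in electronic energy above the separated molecules at ωB97M-V/def2-TZVP//B3LYP-D3(BJ)/def2-SVP in the gas phase for the methoxy member, 25.0 kcal/mol, and that for the methylthio member, 25.2 kcal/mol, are about the same. The halogen pair is next: the barrier in electronic energy above the separated molecules at ωB97M-V/def2-TZVP//B3LYP-D3(BJ)/def2-SVP in the gas phase for the chloro member, 24.9 kcal/mol, and that for the bromo member, 24.6 kcal/mol, are about the same. For the one group attached through carbon, the calculation gives a barrier for the ethyl member of 24.1 kcal/mol in electronic energy above the separated molecules at ωB97M-V/def2-TZVP//B3LYP-D3(BJ)/def2-SVP in the gas phase. Over all five there is a range of 1.1 kcal/mol between the lowest and the highest value of the barrier in electronic energy above the separated molecules at ωB97M-V/def2-TZVP//B3LYP-D3(BJ)/def2-SVP in the gas phase in the series.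

Next quantity, the reaction energy. Where does each bicyclic product land against its separated molecules? The methoxy member comes out with a reaction energy of 0.9 kcal/mol in electronic energy between the separate, relaxed molecules of the two sides at ωB97M-V/def2-TZVP//B3LYP-D3(BJ)/def2-SVP in the gas phase for the methoxy member. With sulfur in place of oxygen, the computed value is a reaction energy of 3.0 kcal/mol in electronic energy between the separate, relaxed molecules of the two sides at ωB97M-V/def2-TZVP//B3LYP-D3(BJ)/def2-SVP in the gas phase for the methylthio member. On the halogen side, the chloro member has a reaction energy of 1.6 kcal/mol in electronic energy between the separate, relaxed molecules of the two sides at ωB97M-V/def2-TZVP//B3LYP-D3(BJ)/def2-SVP in the gas phase for the chloro member. Its bromo neighbour has a reaction energy of 1.7 kcal/mol in electronic energy between the separate, relaxed molecules of the two sides at ωB97M-V/def2-TZVP//B3LYP-D3(BJ)/def2-SVP in the gas phase for the bromo member. The ethyl member closes this list with a reaction energy of 2.4 kcal/mol in electronic energy between the separate, relaxed molecules of the two sides at ωB97M-V/def2-TZVP//B3LYP-D3(BJ)/def2-SVP in the gas phase for the ethyl member.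

Now the transition states themselves, with a note on terms: by bond order is meant the Wiberg bond order in the IAO basis, by charge the IAO charge, at B3LYP-D3(BJ)/def2-SVP. Where on the path do they stand? The transition state is central in all five members. How far have the new bonds come? The two forming bonds have made 53% of their change in bond order on average at the transition state of the chloro member, and the two forming bonds have made 55% of their change in bond order on average at the transition state of the ethyl member.

How far apart are the two carbons that end up bonded at C9? The optimised structures have C9-C1 at 2.01 Å at the transition state of the methoxy member and C9-C1 at 2.04 Å at the transition state of the methylthio member. Then come C9-C1 at 1.99 Å at the transition state of the chloro member, C9-C1 at 2.00 Å at the transition state of the bromo member and C9-C1 at 1.96 Å at the transition state of the ethyl member.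

How evenly do the two new bonds change? For the two members with a methyl on the attached atom there is a direct statement. C9-C1 and C2-O7 are about equally far along at the transition state of the methoxy member, with a synchronicity of 0.98 at the transition state of the methoxy member. C2-O7 and C9-C1 are about equally far along at the transition state of the methylthio member, with a synchronicity of 0.99 at the transition state of the methylthio member. The remaining three stand at a synchronicity of 0.94 at the transition state of the chloro member, a synchronicity of 0.95 at the transition state of the bromo member and a synchronicity of 0.91 at the transition state of the ethyl member.

Charges last, with the members as the contrast. What happens on the old carbonyl, one member from each group? The methoxy member has a charge of 0.08 e on C1 at the transition state of the methoxy member and a charge of -0.45 e on O7. The bromo member has a charge of 0.12 e on C1 at the transition state of the bromo member and a charge of -0.45 e on O7. The ethyl member has a charge of 0.11 e on C1 at the transition state of the ethyl member and a charge of -0.46 e on O7. And the atom that carries the varied group, C9, where all of this began? In rising order of the charge on C9 at the transition state: the methylthio member, 0.04 e; the bromo member, 0.07 e; the chloro member, 0.13 e; the ethyl member, 0.18 e; the methoxy member, 0.35 e.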